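Question: what is the barrier of the step `C[C@]1(Br)C[C@H:6]2[CH:5]=[CH:4][C@@H:2]1[C:8](=O)[O:9]2>>O=[C:8]=[O:9].C[C@]1(Br)C[CH:6]=[CH:5][CH:4]=[CH:2]1`, and how does its value depend on the starting point of the count and on the level of theory?

Answer: the groups around the reacting atoms can be read off the drawing. C2 carries the carbonyl carbon C8 and is bonded to the ring carbon with the bromine and the methyl group. C6 carries the ring oxygen O9 and is bonded to the ring methylene carbon. C8 and O9 are joined: the ester group bridges C2 and C6. On the other side, the double bond C4-C5 links the same two atoms.

In the step, C2-C8 and C6-O9 break and the bridge leaves as carbon dioxide. C4-C5 drops to a single bond, while C2-C4 and C5-C6 rise to double bonds. O9-C8 rises to a double bond as well. What remains is a ring with two conjugated double bonds, and the bromine and the methyl group stay on their carbon.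

As drawn, from left to right, this step is a retro-Diels-Alder loss of carbon dioxide from the bicyclic adduct of a 2-pyrone and an alkene.

The forecaster pictured one concerted pericyclic shift of electrons. It reasoned that this cyclic shift should keep the barrier down. It argued that the ring oxygen should ease the passage, since the polar carbon-oxygen bond would break with some zwitterionic help. It thought the bromine and the methyl group too remote to matter much. The forecaster reasoned that the release of so stable a molecule as carbon dioxide should make the step give off energy, and that the new conjugated diene should add to the gain.

How high is the saddle point, then? For all that comes now, the level is ωB97M-V/def2-TZVP//B3LYP-D3(BJ)/def2-SVP in the gas phase, the energies are given in electronic energy and a barrier is counted from the reactant at its lowest located minimum, unless something else is named. The calculation finds a 37.3 kcal/mol barrier at ωB97M-V/def2-TZVP//B3LYP-D3(BJ)/def2-SVP in the gas phase, in electronic energy, above the reactant at its lowest located minimum. As for the height of the climb, the blind forecast of 32.0 kcal/mol for the barrier in electronic energy above the reactant at its lowest located minimum at ωB97M-V/def2-TZVP//B3LYP-D3(BJ)/def2-SVP in the gas phase came out 5.3 kcal/mol too low.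

Where else can the count start? The path offers a second starting point, and from it the calculation has a 37.3 kcal/mol barrier at ωB97M-V/def2-TZVP//B3LYP-D3(BJ)/def2-SVP in the gas phase, in electronic energy, above the minimum at the reactant end of the path.

What do other levels give on the same geometries? Side by side, the barrier in electronic energy above the reactant at its lowest located minimum in the gas phase, always with the saddle point and the minima on both sides as optimised at B3LYP-D3(BJ)/def2-SVP, comes to 30.3 kcal/mol at B3LYP-D3(BJ)/def2-SVP, 37.9 kcal/mol at M06-2X/def2-TZVP, 37.6 kcal/mol at ωB97X-D/def2-SVP, 35.4 kcal/mol at ωB97X-D/def2-TZVP and 37.3 kcal/mol at ωB97M-V/def2-TZVP. Three of these values can also be read as shifts. Set against B3LYP-D3(BJ)/def2-SVP, M06-2X/def2-TZVP//B3LYP-D3(BJ)/def2-SVP raises the barrier, counted from the reactant at its lowest located minimum, by 7.6 kcal/mol; both barriers are in electronic energy in the gas phase. Likewise, set against B3LYP-D3(BJ)/def2-SVP, ωB97X-D/def2-SVP//B3LYP-D3(BJ)/def2-SVP raises the barrier, counted from the reactant at its lowest located minimum, by 7.3 kcal/mol; both barriers are in electronic energy in the gas phase. Finally, set against B3LYP-D3(BJ)/def2-SVP, ωB97X-D/def2-TZVP//B3LYP-D3(BJ)/def2-SVP raises the barrier, counted from the reactant at its lowest located minimum, by 5.1 kcal/mol; both barriers are in electronic energy in the gas phase.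

Where does the step lead? The path has a reaction energy of -6.9 kcal/mol at ωB97M-V/def2-TZVP//B3LYP-D3(BJ)/def2-SVP in the gas phase, in electronic energy, between the minima at the two ends of the path. It also carries a reaction energy of -11.6 kcal/mol at B3LYP-D3(BJ)/def2-SVP in the gas phase, in electronic energy, between the minima at the two ends of the path. Full separation gives a reaction energy of -4.2 kcal/mol at ωB97M-V/def2-TZVP//B3LYP-D3(BJ)/def2-SVP in the gas phase, in electronic energy, between the separate, relaxed molecules of the two sides. The blind forecast of -27.0 kcal/mol for the reaction energy in electronic energy between the separate, relaxed molecules of the two sides at ωB97M-V/def2-TZVP//B3LYP-D3(BJ)/def2-SVP in the gas phase came out 22.8 kcal/mol too low.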